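In `CC(=O)[C:3]#[N+:4][N-:5]C.Cl[C:1]#[CH:8]>>CC(=O)[c:3]1[n:4][n:5](C)[cH:8][c:1]1Cl`, two bonds have to be made, C3-C1 and N5-C8, and no bond has to break outright. What gives way lies in two bonds of the reactants: C3-N4 and C1-C8 are triple as drawn, and in a Kekulé drawing of the product each of them is double.

Take the partners in turn. `C[N-:5][N+:4]#[C:3]C(C)=O` has a chain of three reacting atoms: C3 carries the acetyl group and is triply bonded to N4, N4 bears the formal positive charge, and N5 bears the formal negative charge and a methyl group. `[CH:8]#[C:1]Cl` is a terminal alkyne, in which C1 carries the chlorine and C8 carries the hydrogen.

The two ends of the chain, C3 and N5, are the atoms that take up new bonds, while N4 in the middle keeps its two neighbours. Each alkyne carbon takes one new bond. C3 meets C1, so the carbon with the acetyl group comes to stand next to the carbon with the chlorine. N5 meets C8, so the nitrogen with the methyl group comes to stand next to the carbon with the hydrogen.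

The product `CC(=O)[c:3]1[n:4][n:5](C)[cH:8][c:1]1Cl` carries no formal charges. It is a pyrazole, a five-membered ring with two adjacent nitrogens and three carbons, and three of its ring atoms come from one partner and two from the other. Going round the ring from C3, one passes N4, N5, C8 and C1, and returns to C3 along the new bond.

How high is the barrier to this step, and how far does it differ from one setting to the next?

Each number in a solvent rests on single points at the gas-phase geometries, in electronic energy at B3LYP-D3(BJ)/def2-SVP, and is set against the gas phase; the barrier is counted from the complex of the two partners; up to 0.5 kcal/mol counts as about the same. The calculation assigns this step a barrier of 11.8 kcal/mol in the gas phase. In the conductor-like model acetonitrile lowers the barrier by 0.1 kcal/mol and toluene leaves it unchanged to the tenth of a kcal/mol: both count as about the same as in the gas phase. In SMD acetonitrile lowers the barrier by 0.5 kcal/mol and toluene lowers it by 0.2 kcal/mol: both count as about the same as in the gas phase. For each solvent the two continuum models, the conductor-like one and SMD, give barriers within 0.5 kcal/mol of each other. Charges are IAO charges. The labelled atoms are C3, N4 and N5 of the three-atom chain and C1 and C8 of the alkyne; at them C3-C1 and N5-C8 form, and C3-N4 and C1-C8 go from triple to double as drawn. The labelled atoms bear 0.19 e less charge, whatever its sign, at the transition state than at the reactant end of the path. Of every 100 steps computed alike whose labelled atoms bear over 0.10 e less charge, signs aside, at the transition state, acetonitrile in the conductor-like model lowers the barrier in 31, leaves it about the same in 36 and raises it in 33: this step is one of the 36 with about the same barrier; in SMD acetonitrile leaves this step's barrier about the same.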